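The question: what barrier and what reaction energy do three levels of theory give for the step `C1CC(/[CH:6]=[CH:3]/[CH2:2][SiH3:4])C1>>C1CC([C@@H:6]([SiH3:4])[CH:3]=[CH2:2])C1`?

In the reactant `C1CC(/[CH:6]=[CH:3]/[CH2:2][SiH3:4])C1`, the silyl group Si4 sits on the methylene carbon C2. C2 is joined to C3, and C3 carries a double bond to C6, which bears one hydrogen and the cyclobutyl ring. In the product `C1CC([C@@H:6]([SiH3:4])[CH:3]=[CH2:2])C1`, the silyl group stands on C6, right beside that ring, and C3 and C2 make up a terminal double bond. Reading the two drawings against each other, Si4-C6 forms and Si4-C2 breaks, while C2-C3 rises to a double bond and C3-C6 drops to a single bond.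

As drawn, from left to right, this step is a 1,3-silyl shift of an allylsilane.

The saddle point and the minima on both sides were optimised at B3LYP-D3(BJ)/def2-SVP; M06-2X/6-311+G(d,p) and ωB97X-D/def2-TZVP are single points on those same structures. Two questions are open. What does each single-point level do to the barrier, set against the level of the optimised structures? And how high is the barrier then at each of the three?

What follows is electronic energy at B3LYP-D3(BJ)/def2-SVP in the gas phase, with each barrier counted from the reactant at its lowest located minimum, wherever nothing else is named.

For the first of the single-point levels, set against B3LYP-D3(BJ)/def2-SVP, M06-2X/6-311+G(d,p)//B3LYP-D3(BJ)/def2-SVP lowers the barrier, counted from the reactant at its lowest located minimum, by 2.1 kcal/mol; both barriers are in electronic energy in the gas phase. For the second, set against B3LYP-D3(BJ)/def2-SVP, ωB97X-D/def2-TZVP//B3LYP-D3(BJ)/def2-SVP lowers the barrier, counted from the reactant at its lowest located minimum, by 1.5 kcal/mol; both barriers are in electronic energy in the gas phase.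

Now the barriers themselves, in the same order of levels. The saddle point of this step presents a barrier that comes to 50.8 kcal/mol above the reactant at its lowest located minimum, in electronic energy at B3LYP-D3(BJ)/def2-SVP in the gas phase. Next comes a barrier that comes to 48.7 kcal/mol above the reactant at its lowest located minimum, in electronic energy at M06-2X/6-311+G(d,p)//B3LYP-D3(BJ)/def2-SVP in the gas phase. Then comes a barrier that comes to 49.3 kcal/mol above the reactant at its lowest located minimum, in electronic energy at ωB97X-D/def2-TZVP//B3LYP-D3(BJ)/def2-SVP in the gas phase.

What remains is the product, set against the reactant. For the step as a whole, the calculation finds a reaction energy of 3.0 kcal/mol between the reactant and the product, each at its lowest located minimum, in electronic energy at B3LYP-D3(BJ)/def2-SVP in the gas phase. Next stands a reaction energy of 2.1 kcal/mol between the reactant and the product, each at its lowest located minimum, in electronic energy at M06-2X/6-311+G(d,p)//B3LYP-D3(BJ)/def2-SVP in the gas phase. The third value is a reaction energy of 2.8 kcal/mol between the reactant and the product, each at its lowest located minimum, in electronic energy at ωB97X-D/def2-TZVP//B3LYP-D3(BJ)/def2-SVP in the gas phase.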